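What did the forecaster have in hand, and what was missing? It had the two drawn structures, `C=[C:3]([C:8](C)=O)[C:5](C)=[C:7](C)C` and `C=C=C(C)C(C)(C)C(C)=O`, the list of bonds that change, and the method. It had no energy, no length and no bond order.

The drawings say this much. The acetyl carbon C8 is attached to C3 in the reactant and to C7 in the product. C8-C3 breaks and C8-C7 forms. C3-C5 rises to a double bond, and C5-C7 drops to a single bond. C7 ends with four carbon neighbours, and C3 ends as the middle carbon of an allene. The reacting atoms C8, C3, C5 and C7 close a ring of four at the saddle point.

From there the forecaster reasoned toward a height. It thought that a carbon group shifting across a three-carbon span would have to bond to both ends at once with poor overlap. The forecaster argued that the planar carbonyl carbon should ease the passage compared with a plain alkyl group. It expected the methyl groups around C7 to add some cost to the new bond. The forecaster judged that losing the conjugation of the carbonyl group and making an allene would leave the product above the reactant. Its barrier guess was built on these points.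

For the geometry, the forecaster pictured the migrating carbon roughly midway between the two ends. Both partial bonds should therefore be stretched to about the same degree, and the forming one was expected to be the slightly longer of the two. The transition state was guessed to be central.

What has to be known first is where C8 stands at the saddle point. The optimised structure has a C8-C7 distance of 1.85 Å at the transition state, against a C8-C7 distance of 1.55 Å at the product end of the path. On that contact, the blind forecast of 2.20 Å for C8-C7 at the transition state is 0.35 Å longer than the calculated value. The bond being given up starts from a C8-C3 distance of 1.52 Å at the reactant end of the path and reaches a C8-C3 distance of 1.80 Å at the transition state. The forecast of 2.15 Å for C8-C3 is 0.35 Å longer than the calculated value.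

How far have the two bonds changed? A convention is needed before that can be answered: bond orders are Wiberg bond orders in the IAO basis and charges are IAO charges, at B3LYP-D3(BJ)/def2-SVP. By that count, C8-C7 has covered 61% of the way to its product bond order at the transition state, and C8-C3 has covered 42% of the way to its product bond order. Across the pair, the two forming and breaking bonds have made 51% of their change in bond order on average. Regarding the place of the saddle point on the path, the blind forecast that the transition state would be central holds: the transition state is central.

Only the height remains, and it too needs its terms: barriers are counted from the minimum at the reactant end of the path; unless something else is named they are given in electronic energy, in the gas phase, at ωB97M-V/def2-TZVP//B3LYP-D3(BJ)/def2-SVP. The product end comes with a reaction energy in electronic energy between the minima at the two ends of the path at ωB97M-V/def2-TZVP//B3LYP-D3(BJ)/def2-SVP in the gas phase that comes to 12.1 kcal/mol. The climb itself comes out as a 76.0 kcal/mol barrier in electronic energy above the minimum at the reactant end of the path at ωB97M-V/def2-TZVP//B3LYP-D3(BJ)/def2-SVP in the gas phase. Set against this number, the blind forecast of 40.0 kcal/mol for the barrier in electronic energy above the minimum at the reactant end of the path at ωB97M-V/def2-TZVP//B3LYP-D3(BJ)/def2-SVP in the gas phase lies 36.0 kcal/mol under the calculated value.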